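Look at the two reactants as they are drawn, `C/[C:8](=[N:1]\O)[CH2:4][C:3](=O)O` and `C/[C:8](=[N:1]\O)[CH2:4][CH:3]=O`. What do they share? An oxime whose carbon C8 bears a methyl group and the methylene C4, and on C4 sits the carbonyl carbon C3. In the product, `C[C:8]([N:1](O)[C:3](=O)O)=[CH2:4]` or `C[C:8]([N:1](O)[CH:3]=O)=[CH2:4]`, the carbonyl carbon sits on the nitrogen. Read the bonds off the two pictures: C3-N1 forms, C4-C3 breaks, C4-C8 rises to a double bond, and C8-N1 drops to a single bond. The four reacting atoms C3, N1, C8 and C4 make a ring of four at the transition state.

Where is the one change? On C3 itself, the atom that exchanges one bond for another. The hydroxy member has a hydroxyl group there, the hydrogen member a hydrogen.

What would you expect from the structures alone? The forecaster pictured the nitrogen attacking a carbonyl carbon that is bridged between its two partners. It reasoned that the aldehyde carbon would be a willing electrophile that lets the nitrogen come close. The forecaster argued that the hydroxyl oxygen would feed its lone pair into the carbonyl, so that the acid carbon should be a poorer target. It expected the formyl shift to have the lower barrier, and it expected the gap to be a matter of several units.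

Now you need energies, and one convention for them: what follows is electronic energy at B3LYP-D3/TZVP in the gas phase wherever nothing else is named, with each barrier counted from the reactant as the data set optimised it on its own. The energies are the RGD1 data set's own, at B3LYP-D3/TZVP; the set assigned each saddle point to its reaction with a trained classifier and reports no path followed from any of them at a DFT level; bond orders and charges are ours, at B3LYP-D3(BJ)/def2-SVP on the data set's geometries. On the two barriers: the blind forecast that the hydrogen member would have the lower barrier holds: the barrier in electronic energy at B3LYP-D3/TZVP in the gas phase (above the reactant as the data set optimised it on its own) for the hydrogen member, 46.8 kcal/mol, is lower than that for the hydroxy member, 61.7 kcal/mol. How wide is the gap? The calculation gives it directly: the barrier in electronic energy at B3LYP-D3/TZVP in the gas phase (above the reactant as the data set optimised it on its own) of the hydroxy member lies 14.9 kcal/mol above that of the hydrogen member. On the size of that gap: the blind forecast of 4.0 kcal/mol for the gap by which the hydrogen member would lie below the other, both barriers taken in electronic energy at B3LYP-D3/TZVP in the gas phase (above the reactant as the data set optimised it on its own), came out 10.9 kcal/mol too small.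

Now turn to the two saddle points, and one word on the yardstick: bond orders are Wiberg bond orders in the IAO basis, at B3LYP-D3(BJ)/def2-SVP on the data set's geometries. The group that was changed stands on C3. The bond to ask about is the new one at that atom, and with it the mean of the two: the two members are about the same in the mean share of their change in bond order that the two forming and breaking bonds have made and the share of its change in bond order that C3-N1 has made, all at the transition state. What about the bond that C3 gives up? Here the calculation separates the members: the share of its change in bond order that C4-C3 has made at the transition state of the hydroxy member, 56%, is larger than that at the transition state of the hydrogen member, 48%. Within the hydrogen member you can set the two bonds at C3 side by side: at the transition state of the hydrogen member, C4-C3 is less advanced than C3-N1. How evenly do the four bonds change? According to the calculation, the synchronicity at the transition state of the hydrogen member, 0.84, is smaller than that at the transition state of the hydroxy member, 0.90. And the product side of each step? The calculation finds that the reaction energy in electronic energy at B3LYP-D3/TZVP in the gas phase (between the molecules of the two sides, each as the data set optimised it on its own) for the hydrogen member, 0.4 kcal/mol, is lower than that for the hydroxy member, 13.4 kcal/mol.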